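The azide `N#Cc1cccc([N:4]=[N+:2]=[N-:8])c1` carries a benzene ring on N4, with a cyano group in the meta position of that ring, and N8 is its terminal nitrogen. The alkyne `[CH:3]#[C:7]c1ccco1` carries a furan ring on C7 and a hydrogen on C3. The reaction as drawn is `N#Cc1cccc([N:4]=[N+:2]=[N-:8])c1.c1coc([C:7]#[CH:3])c1>>N#Cc1cccc(-[n:4]2[n:2][n:8][cH:3][c:7]2-c2ccco2)c1`. As drawn, from left to right, this step is a 1,3-dipolar cycloaddition of an azide to an alkyne. Two bonds form, N4-C7 and N8-C3, so the azide and the alkyne close into one ring, and the benzene ring and the furan ring end up on the neighbouring ring atoms N4 and C7. The product ring has five atoms.

The forecaster expected both new bonds to form in a single transition state. The forecaster reasoned that the cyano group would leave the azide an ordinary dipole. It reasoned that the furan ring would raise the filled pi level of the alkyne. The forecaster judged that the two rings on adjacent atoms would push the barrier up somewhat. The forecaster expected an exothermic step, since no bond would break outright and an aromatic ring would appear.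

With the structures read, the question is how high the saddle point lies. Energies are given in electronic energy at ωB97M-V/def2-TZVP//B3LYP-D3(BJ)/def2-SVP in the gas phase and a barrier is counted from the separated molecules, unless something else is named. For this saddle point the calculation finds a barrier of 17.7 kcal/mol in electronic energy above the separated molecules at ωB97M-V/def2-TZVP//B3LYP-D3(BJ)/def2-SVP in the gas phase. The blind forecast of 22.5 kcal/mol for the barrier in electronic energy above the separated molecules at ωB97M-V/def2-TZVP//B3LYP-D3(BJ)/def2-SVP in the gas phase proved 4.8 kcal/mol too high.

The barrier depends on where the count begins. The reactant end of the path is a minimum of its own, the complex of the two partners. That starting point gives a barrier of 25.5 kcal/mol in electronic energy above the complex of the two partners at ωB97M-V/def2-TZVP//B3LYP-D3(BJ)/def2-SVP in the gas phase. Counted from the complex of the two partners the barrier in electronic energy at B3LYP-D3(BJ)/def2-SVP in the gas phase is 9.7 kcal/mol higher than counted from the separated molecules. One caution: in a basis of this size each partner borrows the other's basis functions once the two are close, which lowers the complex and the transition state by a few kcal/mol against the separated molecules (basis-set superposition).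

The next variable is the method, with the structures held fixed. One set of structures, the saddle point and the minima on both sides as optimised at B3LYP-D3(BJ)/def2-SVP, gives a barrier in electronic energy above the separated molecules in the gas phase of 11.0 kcal/mol at B3LYP-D3(BJ)/def2-SVP, 15.8 kcal/mol at M06-2X/6-31G(d), 14.1 kcal/mol at PBE0-D3(BJ)/def2-TZVP, 16.9 kcal/mol at ωB97X-D/6-311+G(d,p) and 17.7 kcal/mol at ωB97M-V/def2-TZVP. Each of the other methods can then be set against the geometry's own method. Taking them in turn, in electronic energy in the gas phase, the change from B3LYP-D3(BJ)/def2-SVP to M06-2X/6-31G(d)//B3LYP-D3(BJ)/def2-SVP raises the barrier, counted from the separated molecules, by 4.8 kcal/mol. Likewise, in electronic energy in the gas phase, the change from B3LYP-D3(BJ)/def2-SVP to PBE0-D3(BJ)/def2-TZVP//B3LYP-D3(BJ)/def2-SVP raises the barrier, counted from the separated molecules, by 3.1 kcal/mol. Again, in electronic energy in the gas phase, the change from B3LYP-D3(BJ)/def2-SVP to ωB97X-D/6-311+G(d,p)//B3LYP-D3(BJ)/def2-SVP raises the barrier, counted from the separated molecules, by 5.9 kcal/mol.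

Solvent comes last, in two continuum models for each of two media. The barrier, counted from the separated molecules, rises by 2.7 kcal/mol on the way from the gas phase into a conductor-like polarizable continuum model of acetonitrile, at B3LYP-D3(BJ)/def2-SVP, in electronic energy. The barrier, counted from the separated molecules, rises by 1.6 kcal/mol on the way from the gas phase into the SMD (solvation model based on density) continuum model of acetonitrile, at B3LYP-D3(BJ)/def2-SVP, in electronic energy. The barrier, counted from the separated molecules, rises by 1.5 kcal/mol on the way from the gas phase into a conductor-like polarizable continuum model of toluene, at B3LYP-D3(BJ)/def2-SVP, in electronic energy. The barrier, counted from the separated molecules, moves by 0.3 kcal/mol on the way from the gas phase into the SMD (solvation model based on density) continuum model of toluene, at B3LYP-D3(BJ)/def2-SVP, in electronic energy: the two values count as about the same.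

What remains is where the step leads. The path shows a reaction energy that comes to -60.4 kcal/mol in electronic energy between the minima at the two ends of the path at B3LYP-D3(BJ)/def2-SVP in the gas phase. The same path shows a reaction energy that comes to -63.4 kcal/mol in electronic energy between the minima at the two ends of the path at ωB97M-V/def2-TZVP//B3LYP-D3(BJ)/def2-SVP in the gas phase. The two sides show a reaction energy that comes to -71.2 kcal/mol in electronic energy between the separate, relaxed molecules of the two sides at ωB97M-V/def2-TZVP//B3LYP-D3(BJ)/def2-SVP in the gas phase. The blind forecast of -52.0 kcal/mol for the reaction energy in electronic energy between the separate, relaxed molecules of the two sides at ωB97M-V/def2-TZVP//B3LYP-D3(BJ)/def2-SVP in the gas phase proved 19.2 kcal/mol too high.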